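In `C=[CH:7][CH:4]([OH:5])[NH2:6].O=[C:3]=[NH:9]>>[O:5]=[CH:4][NH2:6].C=[CH:7][C:3](=O)[NH2:9]` the bonds to be made are C7-C3 and H5-N9, and the bonds to be broken are C4-C7 and O5-H5. Its class: steps of two public data sets, computed anew, in which bonds between the same elements form, break and change their order in the same pattern.

One reactant, `C=[CH:7][CH:4]([NH2:6])[OH:5]`, is a chain of three carbons. C4, its saturated end, carries one hydrogen, the hydroxyl group of O5 and H5, the amino group on N6, and C7. C7 is a vinyl carbon: it bears one hydrogen and a double bond to an unlabelled terminal methylene, and that double bond stands unchanged on both sides of the arrow. The other reactant, `[NH:9]=[C:3]=O`, is isocyanic acid. Its C3 lies between an unlabelled oxygen and N9, with a double bond to each, and N9 already carries one hydrogen of its own.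

The vinyl group changes its carbon partner: C4-C7 breaks and C7-C3 forms. H5 changes its partner as well: O5-H5 breaks and H5-N9 forms. In the same step C4-O5 rises to a double bond and N9-C3 drops to a single bond. The oxygen on C3 and the amino group on N6 stay where they are drawn. At the saddle point six of the seven named atoms, C7, C3, N9, H5, O5 and C4, form a ring, and N6 lies outside it.

Two molecules result. In `[NH2:6][CH:4]=[O:5]`, formamide, C4 now bears a double bond to O5. In `C=[CH:7][C:3]([NH2:9])=O`, acrylamide, C3 now bears the vinyl group, and N9 is an amino group with the former H5 as its second hydrogen.

Both barriers are electronic energies in the gas phase, counted from the separated molecules, on geometries from B3LYP-D3(BJ)/def2-SVP. The barrier of this step: 42.0 kcal/mol at B3LYP/def2-SVP; 36.3 kcal/mol at B3LYP-D3(BJ)/def2-SVP; the move, -5.7 kcal/mol. Of its class 130 steps are computed alike: for them that move has a median of -6.7 kcal/mol, and eight of ten lie between -8.1 kcal/mol and -5.5 kcal/mol: this step lies inside that span. Add the class's median to a barrier at B3LYP/def2-SVP: in eight of ten or more of these steps the sum lay within 1.4 kcal/mol of the barrier at B3LYP-D3(BJ)/def2-SVP; on a next step of the class allow for as much. For this step the sum is 35.3 kcal/mol and the barrier at B3LYP-D3(BJ)/def2-SVP 36.3 kcal/mol: 1.0 kcal/mol apart, within the allowance; without the median added the miss is 5.7 kcal/mol; this step is one of the 130 steps counted.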